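`COC(=O)[C:1]1=[C:10](F)[O:2][C:5](=[O:6])[C:7]1=[O:3]`

The position that varies in this series is C10, and five groups are tried there: fluoro, bromo, acetoxy, methoxycarbonyloxy and chloro. The reactants are `COC(=O)[C:1]1=[C:10](F)[O:2][C:5](=[O:6])[C:7]1=[O:3]`, `COC(=O)[C:1]1=[C:10](Br)[O:2][C:5](=[O:6])[C:7]1=[O:3]`, `COC(=O)[C:1]1=[C:10](OC(C)=O)[O:2][C:5](=[O:6])[C:7]1=[O:3]`, `COC(=O)O[C:10]1=[C:1](C(=O)OC)[C:7](=[O:3])[C:5](=[O:6])[O:2]1` and `COC(=O)[C:1]1=[C:10](Cl)[O:2][C:5](=[O:6])[C:7]1=[O:3]`, in that order. All five share a five-membered ring made up of C1, C10, O2, C5 and C7. C1 carries a methyl ester group and is double-bonded to C10. C10 is bonded to the ring oxygen O2, and O2 to the carbonyl carbon C5, which bears O6. C5 is bonded to C7, which bears O3, and C7 is joined back to C1.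

For the fluoro member the step is `COC(=O)[C:1]1=[C:10](F)[O:2][C:5](=[O:6])[C:7]1=[O:3]>>COC(=O)[C:1]([C:10](F)=[O:2])=[C:7]=[O:3].[C-:5]#[O+:6]`. The labels mean the same in the other four members. Two ring bonds break, O2-C5 and C5-C7, and no new bond between separate atoms is drawn. C5 leaves with O6 as carbon monoxide, `[C-]#[O+]`, and the ring opens to a chain. In the chain, C7-C1 rises to a double bond, giving a ketene end, C1-C10 drops to a single bond, and O2-C10 rises to a double bond; in the carbon monoxide, C5-O6 rises to a triple bond. The fluoro member thus ends as `COC(=O)[C:1](=[C:7]=[O:3])[C:10](=[O:2])F`, and the methoxycarbonyloxy member as `COC(=O)O[C:10](=[O:2])[C:1](=[C:7]=[O:3])C(=O)OC`. Carbon monoxide is common to all five reactions, and the varied group stays on C10 in the chain.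

Where does the varied group sit relative to the reacting atoms? It stands on neither of the two breaking bonds. Its carbon, C10, is bonded directly to O2, an end of O2-C5, and it lies two bonds along the ring from C7, an end of C5-C7. The two ring bonds of C10 are themselves among those that change. As drawn, the members fall into two groups by the atom attached to C10. In the fluoro, bromo and chloro members that atom is a halogen. In the acetoxy and methoxycarbonyloxy members it is an oxygen atom, which carries a further carbonyl group. That outer carbonyl group ends in a methyl group in the acetoxy member and in a methoxy group in the methoxycarbonyloxy member.

Two questions are open. How high is the barrier for each group, and which other quantity changes from member to member along with it?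

One convention covers the energies that come next: the level is ωB97M-V/def2-TZVP//B3LYP-D3(BJ)/def2-SVP in the gas phase and the energies are given in electronic energy, unless something else is named; a barrier is counted from the reactant at its lowest located minimum. Among the halogens, the barrier in electronic energy above the reactant at its lowest located minimum at ωB97M-V/def2-TZVP//B3LYP-D3(BJ)/def2-SVP in the gas phase for the fluoro member, 15.3 kcal/mol, is lower than that for the bromo member, 21.3 kcal/mol. For the two groups attached through oxygen, the barrier in electronic energy above the reactant at its lowest located minimum at ωB97M-V/def2-TZVP//B3LYP-D3(BJ)/def2-SVP in the gas phase for the acetoxy member, 20.6 kcal/mol, is lower than that for the methoxycarbonyloxy member, 22.1 kcal/mol. The third halogen has a barrier of 21.1 kcal/mol in electronic energy above the reactant at its lowest located minimum at ωB97M-V/def2-TZVP//B3LYP-D3(BJ)/def2-SVP in the gas phase for the chloro member. The five barriers span a range of 6.8 kcal/mol between the lowest and the highest value of the barrier in electronic energy above the reactant at its lowest located minimum at ωB97M-V/def2-TZVP//B3LYP-D3(BJ)/def2-SVP in the gas phase in the series.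

What do the saddle points look like? For the halogens, the optimised structures have lengths of 2.11 Å for O2-C5 and 1.97 Å for C5-C7 at the transition state of the fluoro member, lengths of 2.11 Å for O2-C5 and 2.00 Å for C5-C7 at the transition state of the bromo member and lengths of 2.10 Å for O2-C5 and 2.00 Å for C5-C7 at the transition state of the chloro member. The groups attached through oxygen give lengths of 2.10 Å for O2-C5 and 2.03 Å for C5-C7 at the transition state of the acetoxy member and lengths of 2.11 Å for O2-C5 and 2.01 Å for C5-C7 at the transition state of the methoxycarbonyloxy member.

Bond orders take up the same question from another side: the bond orders are of Wiberg's kind, in the IAO basis, at B3LYP-D3(BJ)/def2-SVP. Where on the path does the saddle point lie? The transition state is late in all five members. Which of the two breaking bonds has come further? O2-C5 has covered 78% of the way to its product bond order at the transition state of the fluoro member, and C5-C7 has covered 49% of the way to its product bond order. The chloro ring offers the second pair of values: O2-C5 has covered 78% of the way to its product bond order at the transition state of the chloro member, while C5-C7 has covered 53% of the way to its product bond order. Among the remaining rings, O2-C5 is further along than C5-C7 at the transition state of the bromo member. The two groups attached through oxygen come next: at the transition state of the acetoxy member, O2-C5 is further along than C5-C7, and O2-C5 is further along than C5-C7 at the transition state of the methoxycarbonyloxy member.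

The last quantity belongs to the two ends of the step, the intact ring on one side and the chain with carbon monoxide on the other. How do the separate products compare in energy with the reactant? In rising order of the reaction energy in electronic energy between the separate, relaxed molecules of the two sides at ωB97M-V/def2-TZVP//B3LYP-D3(BJ)/def2-SVP in the gas phase: the fluoro member, -2.3 kcal/mol; the bromo member, 1.1 kcal/mol, and the chloro member, 1.7 kcal/mol, about the same; the acetoxy member, 3.9 kcal/mol; the methoxycarbonyloxy member, 5.6 kcal/mol. Does the reaction energy go along with the barrier here? Among the five members, in every pair that differs in both, the lower barrier in electronic energy above the reactant at its lowest located minimum at ωB97M-V/def2-TZVP//B3LYP-D3(BJ)/def2-SVP in the gas phase goes with the lower reaction energy between the separate, relaxed molecules of the two sides, except among the acetoxy, chloro and bromo members, whose barriers are about the same.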